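The labels to watch in `O=[CH:1][OH:4].CN(C)[C:3](O)=[O:9]>>O=[C:1]=[O:4].CN(C)[CH:3](O)[OH:9]` are C3-H1 and O9-H4, the bonds to be made, and C1-H1 and O4-H4, the bonds to be broken. The steps of one class all share one pattern of changing bonds between the same elements; in this step a carbon-hydrogen bond forms, a hydrogen-oxygen bond forms, a carbon-hydrogen bond breaks, a hydrogen-oxygen bond breaks, a carbon-oxygen single bond becomes a double bond and a carbon-oxygen double bond becomes a single bond; the members are steps that start from two molecules, taken from a public data set and computed anew. The class takes in which changing bonds share an atom and leaves out all else in a structure; in size the members go up to 9 non-hydrogen atoms.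

One molecule, `O=[CH:1][OH:4]`, is formic acid. Its carbon C1 carries H1, a doubly bonded oxygen that has no label, and O4, and O4 carries H4. The other molecule, `CN(C)[C:3](=[O:9])O`, is dimethylcarbamic acid. Its carbon C3 carries a dimethylamino nitrogen, a hydroxyl group and O9, joined by a double bond. Formic acid hands over both of its hydrogens: H1 goes from C1 to C3, and H4 goes from O4 to O9. C1-O4 rises to a double bond, and C3-O9 drops to a single bond. At the saddle point the reacting atoms form a ring of six atoms: C1, H1, C3, O9, H4 and O4. One product is carbon dioxide, `O=[C:1]=[O:4]`, with two double bonds at C1. The other, `CN(C)[CH:3](O)[OH:9]`, has a new hydrogen on C3, which now bears two hydroxyl groups, one of them O9 with the former H4, beside the dimethylamino nitrogen.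

Gas phase, electronic energies, barriers from the separated molecules; the geometries come from B3LYP-D3(BJ)/def2-SVP. At B3LYP-D3(BJ)/def2-SVP this step's barrier is 30.7 kcal/mol, at ωB97M-V/def2-TZVP 39.1 kcal/mol: a move by +8.4 kcal/mol. Its class, 30 steps computed alike, has a median of +9.1 kcal/mol for that change, with eight of ten from +8.1 kcal/mol to +10.1 kcal/mol: this step lies inside that span. Take the barrier at B3LYP-D3(BJ)/def2-SVP of a next step computed alike and add the median of its class; the barrier at ωB97M-V/def2-TZVP should lie within 1.0 kcal/mol of that: eight of ten or more of the counted steps lay inside. Taken as it is, this step's barrier at B3LYP-D3(BJ)/def2-SVP misses the one at ωB97M-V/def2-TZVP by 8.4 kcal/mol; the class's median added gives a sum of 39.8 kcal/mol, 0.7 kcal/mol away: within the allowance. This step is itself among the 30 steps counted.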